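What a forecaster could see here was the drawing: the structures, the bonds that change, the level and the medium. What it could not see was any number of the calculation. The step as drawn is `[H]/N=[C:1](/C)[N:3]=[C:4]=N.[OH2:8]>>[H]/N=[C:4]([NH:3][OH:8])/[C:1](C)=N\[H]`. Partner A is `[H]/N=[C:1](/C)[N:3]=[C:4]=N`, which bears C1, N3 and C4, and partner B is `[OH2:8]`, which bears H8 and O8. In partner A, C1 carries a methyl group and an imino group and is bonded to N3, and N3 is doubly bonded to C4, which carries a second imino group. In the product, C4 holds C1, an imino group and N3, and N3 holds a hydrogen and a hydroxyl group. Three bonds form: C4-C1, N3-H8 and N3-O8. Two break: N3-C1 and O8-H8. N3-C4 drops to a single bond. C1 thus moves from N3 to C4, and partner B adds its hydrogen and its hydroxyl group to N3 in the same step.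

The forecaster reasoned that the oxygen of partner B would have to bond to N3 while N3 lost its bond to C1, with no good electron sink to assist. It thought the migrating C1 would have to bridge N3 and C4 during that process. The forecaster expected some help for the shift from the pi system on C4 and from the methyl and imino groups on C1, but it judged that neither would lower the cost of the part played by partner B. The forecaster concluded that this cost would fix the height of the barrier. The forecaster pictured the shift of C1 as the defining motion at the transition state. It expected N3-C1 to be stretched and C4-C1 still long, with C1 roughly bridging. It reasoned that the rearrangement of the heavy atoms would be midway and that the bonds of partner B would be partly formed, and it concluded that the transition state would be central.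

For the calculation itself, energies are given in electronic energy at M06-2X/def2-TZVP//B3LYP-D3(BJ)/def2-SVP in the gas phase, unless something else is named, and a barrier is counted from the complex of the two partners. Of the two frontier pairings, the gap from the HOMO of partner B to the LUMO of partner A at B3LYP-D3(BJ)/def2-SVP, 7.1 eV, is smaller than the gap from the HOMO of partner A to the LUMO of partner B at B3LYP-D3(BJ)/def2-SVP, 8.7 eV. The cost of the step can be divided between the two partners. The electronic distortion energy of partner B at B3LYP-D3(BJ)/def2-SVP in the gas phase, 10.3 kcal/mol, is smaller than that of partner A, 97.2 kcal/mol. The 97.2 kcal/mol of electronic energy to distort partner A, the 10.3 kcal/mol of electronic energy to distort partner B and the electronic interaction energy of -27.5 kcal/mol between them add up to the barrier of 80.0 kcal/mol in electronic energy above the separated molecules at B3LYP-D3(BJ)/def2-SVP in the gas phase. For the climb from the complex, the calculation arrives at a 95.3 kcal/mol barrier in electronic energy above the complex of the two partners at M06-2X/def2-TZVP//B3LYP-D3(BJ)/def2-SVP in the gas phase. The blind forecast of 65.0 kcal/mol for the barrier in electronic energy above the complex of the two partners at M06-2X/def2-TZVP//B3LYP-D3(BJ)/def2-SVP in the gas phase came out 30.3 kcal/mol too low. The path ends with a reaction energy in electronic energy between the minima at the two ends of the path at M06-2X/def2-TZVP//B3LYP-D3(BJ)/def2-SVP in the gas phase that comes to 30.9 kcal/mol.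

The geometry of the saddle point comes next. The optimised structure has a C4-C1 distance of 1.54 Å at the transition state, and the forecast of 1.95 Å for C4-C1 came out 0.41 Å too long. The breaking bond starts from an N3-C1 distance of 1.41 Å at the reactant end of the path. The saddle point then has an N3-C1 distance of 2.34 Å at the transition state, and the forecast of 1.75 Å for N3-C1 came out 0.59 Å too short. The bonds around oxygen and the moving hydrogen appear as an N3-O8 distance of 1.80 Å, an N3-H8 distance of 1.28 Å and an O8-H8 distance of 1.12 Å. The product end has an N3-O8 distance of 1.40 Å at the product end of the path and an N3-H8 distance of 1.02 Å.

Bond orders and charges describe the same point in another measure: the charges are IAO charges and the bond orders are of Wiberg's kind, in the IAO basis, at B3LYP-D3(BJ)/def2-SVP. The saddle point has C4-C1 with a bond order of 0.90 at the transition state and N3-C1 with a bond order of 0.04. Beside them stand N3-O8 with a bond order of 0.73, N3-H8 with a bond order of 0.37 and O8-H8 with a bond order of 0.48. The N3-C4 link carries a bond order of 1.22. On charge, partner B has given up 0.26 e of charge at the transition state, and partner A has taken up 0.26 e of charge at the transition state. The oxygen enters as O8 with a charge of -0.64 e at the reactant end of the path and appears next as O8 with a charge of -0.48 e at the transition state.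

How far has each bond come? C4-C1 has made 92% of its change in bond order, and N3-C1 has made 97% of its change in bond order. N3-O8 has made 73% of its change in bond order. N3-H8 has made 42% of its change in bond order, and O8-H8 has made 46% of its change in bond order. On average the several forming and breaking bonds stand at 70% of their change in bond order. The blind forecast that the transition state would be central does not hold: the saddle point is late.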